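Take the two carbons that react in `[H]/N=[CH:1]/C.[H]/N=[C:5](/C)[OH:3]>>[H]/N=[C:5](C)\[C:1](C)=N/[H].[OH2:3]`: C1 carries a methyl group, the hydrogen H1 and a double bond to nitrogen, and C5 carries a methyl group, the hydroxyl oxygen O3 and a double bond to nitrogen. A carbon-carbon bond forms, a hydrogen-oxygen bond forms, a carbon-hydrogen bond breaks and a carbon-oxygen bond breaks: this pattern the step shares with the other members of its class, steps that start from two molecules, all from a public data set, all recomputed at one level. In the steps of one class the same bonds change and the same ones share an atom; the members have at most 10 non-hydrogen atoms.

What are the two molecules? You have an imine in `[H]/N=[CH:1]/C`, with C1 as its imine carbon and one hydrogen on the nitrogen. In `[H]/N=[C:5](/C)[OH:3]` you have the same kind of double bond at C5, again with one hydrogen on the nitrogen, and a hydroxyl group on that same carbon.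

Which bonds change, and where? C1-H1 breaks in the imine, and C5-O3 breaks in its partner. C5-C1 forms between the two molecules, and O3-H1 forms as well. At the saddle point the reacting atoms C1, H1, O3 and C5 form a ring of four atoms.

And what comes out? O3 and H1 are bonded in the water molecule `O`. The other product, `[H]/N=[C:5](C)\[C:1](C)=N/[H]`, has a chain of four carbons with C5-C1 as its new bond, and each of these two carbons now bears a methyl group, a double bond to nitrogen and the other carbon.

The two barriers are taken from the separated molecules; one level serves throughout, B3LYP-D3(BJ)/def2-SVP, for geometries and harmonic frequencies too; free energies are for ideal gases at 1 atm each, 298.15 K; in this class two molecules meet at the saddle point. Three terms lead from the electronic barrier to the free energy of activation: zero-point energy, thermal enthalpy, and minus the temperature times the entropy, each as a change. This step's barrier is 76.6 kcal/mol in electronic energy and 83.6 kcal/mol in free energy: a correction of +7.0 kcal/mol. By itself the entropy term is +11.1 kcal/mol: two molecules that moved freely are one unit at the saddle point, and that motion is now vibration. Over 71 counted steps of the class: a median correction of +8.2 kcal/mol, +6.4 kcal/mol to +9.4 kcal/mol for four in five; this step's correction lies inside that range. On a further step of the class add 8.2 kcal/mol to the electronic barrier and keep a margin of 1.8 kcal/mol: that held in at least four of five counted steps. For this step the sum is 84.8 kcal/mol, the computed barrier 83.6 kcal/mol: a gap of 1.2 kcal/mol, inside the margin.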